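Two bonds have to form in `[CH:6](/C1=C(Cc2ccccc2)c2c(cccc2)CC1)=[CH:5]\C(N(CC(C)C)CC(C)C)=O.C1[CH:9]=[CH:4][CH:3]=[CH:2]1>>[C@@H:6]1(C2CCc3ccccc3C=2Cc2ccccc2)[C@H:5]([C@@H:9]2C[C@H:2]1[CH:3]=[CH:4]2)C(N(CC(C)C)CC(C)C)=O`: C6-C2 and C5-C9. No bond of either partner breaks. C5-C6, C2-C3 and C4-C9 each drop to a single bond, and C3-C4 becomes a double bond. This is a Diels-Alder reaction.

In the substrate, C5 carries the carbonyl carbon of a diisobutylamide group. C6 carries a carbon of a six-membered ring that is fused to a benzene ring, and this ring carbon is double-bonded to a neighbour bearing a benzyl group. The two alkene carbons therefore carry different groups. In the cyclopentadiene, C2 and C9 are both bonded to the ring's methylene carbon. In the product, that methylene carbon bridges C2 and C9, the double bond of the bridged ring lies between C3 and C4, and C2 is bonded to the carbon with the ring substituent, while C9 is bonded to the carbon with the amide group. The geometries and energies were produced by a neural network potential, OrbMol v2. The potential stands in for ωB97M-V/def2-TZVPD. A small network taught on like steps at the potential's target DFT level corrected geometries and energies alike.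

The drawn structures leave several matters open, and the first concerns the two new bonds. Throughout, GFN2-xTB gave both the charges and the Wiberg bond orders. Do C6-C2 and C5-C9 have equal lengths at the saddle point, or has one come further than the other? C5-C9 at the transition state, 2.29 Å, is longer than C6-C2, 2.11 Å. The finished bonds appear with C6-C2 at 1.57 Å at the end of the path and C5-C9 at 1.57 Å at the product end of the path. What do the bond orders say of the same two contacts? The computation yields a C6-C2 bond order of 0.36 at the transition state and a C5-C9 bond order of 0.29.

How far have the bonds of the two partners changed in that same structure? Within the substrate, the alkene bond carries a C5-C6 bond order of 1.41. Across the cyclopentadiene, the ring bonds between C2 and C9 carry a C2-C3 bond order of 1.44, a C3-C4 bond order of 1.40 and a C4-C9 bond order of 1.48. Which partner gives up electrons? The cyclopentadiene has given up electron density at the transition state, and the substrate has taken up electron density at the saddle point.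

Two questions remain: how high is the barrier, and where does the step finish in energy? Here, the zero is the partners' complex, with gas-phase electronic energy. The calculation yields a barrier that comes to 22.2 kcal/mol. For the step as a whole, it gives a -18.2 kcal/mol reaction energy, from one end of the path to the other. A single arrangement and conformer of the partners was followed, and a lower one is not ruled out. The carbonyl group on the alkene lies under the diene (endo), and the other approach is not told here.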